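What did the forecaster have in front of it? The two structures, the list of bonds that change, the level and the medium. No energy, no length, no bond order from any calculation. I start from the same place.

The reactant is `C/[C:7](N)=[C:2](/C)[CH:3](O)[OH:5]`. The product is `C[C:7](N)([OH:5])/[C:2](C)=[CH:3]/O`. I read the labels. C3 bears two hydroxyl groups, and one of them is O5. C2 sits in the middle and bears a methyl group. C7 bears the amino group and a methyl group. In the product O5 is on C7. C3-O5 breaks. C7-O5 forms. C2-C7 drops to a single bond. C3-C2 rises to a double bond. No hydrogen changes its partner. The reacting atoms are C3, C2, C7 and O5, and at the transition state they form a ring of four atoms.

Now the forecast, briefly. The forecaster pictured the hydroxyl group sliding across the three-carbon unit and bridging both ends on the way. It reasoned that the second hydroxyl group on C3 would ease the loosening of the leaving bond. It reasoned that the amino group would let positive charge settle on C7, the carbon where the oxygen should land. The forecaster thought that these two helpers would keep the cost down. It also expected distortion and charge separation to keep the barrier from being small. For the geometry, the forecaster argued that both partial bonds should be long, since the oxygen would have to reach both ends of the unit. It expected the breaking bond to be the shorter of the two, because the new bond would still be forming at a carbon that is about to carry four substituents. The forecaster judged the exchange to be roughly thermoneutral, so it guessed a central transition state.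

I take the geometry before anything else. The leaving bond starts with C3-O5 at 1.42 Å at the reactant end of the path. At the saddle point the optimised structure has C3-O5 at 2.18 Å at the transition state. On this bond, the forecast of 2.05 Å for C3-O5 was 0.13 Å too short, which counts as a hit. Then the new bond. The same structure shows C7-O5 at 2.21 Å. The forecast of 2.15 Å for C7-O5 was 0.06 Å too short, which counts as a hit. Once the shift is over the path ends with C7-O5 at 1.43 Å at the product end of the path.

Next question: how far has each bond come at the top? One definition is needed here: by bond order is meant the Wiberg bond order in the IAO basis, by charge the IAO charge, at B3LYP-D3(BJ)/def2-SVP. For the leaving bond, C3-O5 stands at 71% of its change in bond order at the transition state. For the new one, C7-O5 stands at 27% of its change in bond order. Over the pair, the two forming and breaking bonds have made 49% of their change in bond order on average. Where on the path does the saddle point lie? The blind forecast that the transition state would be central holds: the saddle point is central.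

What happens to the oxygen while it is between its two carbons? It begins with a charge of -0.55 e on O5 at the reactant end of the path. In the four-membered ring it carries a charge of -0.83 e on O5 at the transition state. I note that and move on.

Only the energies are left. A convention before I use them: unless something else is named, an energy here is an electronic energy at M06-2X/def2-TZVP on geometries from B3LYP-D3(BJ)/def2-SVP in the gas phase, and a barrier is counted from the minimum at the reactant end of the path. Between the two ends the calculation gives a reaction energy in electronic energy between the minima at the two ends of the path at M06-2X/def2-TZVP//B3LYP-D3(BJ)/def2-SVP in the gas phase that comes to 1.1 kcal/mol. Then the height. I check the other functionals and leave the reference one for the end. One of them puts the climb as a barrier in electronic energy above the minimum at the reactant end of the path at B3LYP-D3(BJ)/def2-SVP in the gas phase that comes to 53.1 kcal/mol. Another yields a barrier in electronic energy above the minimum at the reactant end of the path at ωB97M-V/def2-TZVP//B3LYP-D3(BJ)/def2-SVP in the gas phase that comes to 52.7 kcal/mol. The reference value is a barrier in electronic energy above the minimum at the reactant end of the path at M06-2X/def2-TZVP//B3LYP-D3(BJ)/def2-SVP in the gas phase that comes to 56.8 kcal/mol. As to the height, the blind forecast of 33.0 kcal/mol for the barrier in electronic energy above the minimum at the reactant end of the path at M06-2X/def2-TZVP//B3LYP-D3(BJ)/def2-SVP in the gas phase was 23.8 kcal/mol too low.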